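The groups on and next to the reacting atoms can be read off the step as drawn: `C[CH2:1]OC(N)[C:9](N)=[O:2]>>C[CH:1]1OC(N)[C:9]1(N)[OH:2]`. A class means here the same pattern of bonds that form, break or change their order, between the same elements; its members are steps of two public data sets, computed anew.

What sits at C1? This is the methylene carbon of an ethyl group. It carries a methyl group, the ether oxygen and two hydrogens, and one of those hydrogens is H1.

What sits at C9? This is the carbonyl carbon of a primary amide. It carries O2 through a double bond, an amino group and an unlabelled carbon. That unlabelled carbon bears a second amino group, one hydrogen and the ether oxygen.

What links C1 to C9 in the reactant? Two atoms lie between them, the ether oxygen and the unlabelled carbon. The reactant is an open chain with no ring, and no atom in it has a formal charge.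

How many molecules take part? One. Nothing enters and nothing leaves, and reactant and product are isomers.

Which bonds change? Two bonds form, C1-C9 and O2-H1. One bond breaks, C1-H1. C9-O2 drops to a single bond. H1 thus passes from a carbon to an oxygen, and the ether oxygen, the unlabelled carbon and both amino groups keep the bonds they have.

What is new in the product? It has a four-membered ring of C1, the ether oxygen, the unlabelled carbon and C9. C9 now bears a hydroxyl group through O2, and C1 is left with its methyl group and one hydrogen.

What shape do the reacting atoms take at the saddle point? There C1, C9, O2 and H1 form a ring of four atoms.

Barriers from the minimum at the reactant end of the path, in electronic energy, in the gas phase, on geometries optimised at B3LYP-D3(BJ)/def2-SVP. 79.6 kcal/mol at M06-2X/def2-TZVP, 77.7 kcal/mol at ωB97M-V/def2-TZVP: this step's barrier moves by -1.9 kcal/mol between the two. For that change the class's median is -0.4 kcal/mol over 95 steps computed alike; eight of ten lie between -1.8 kcal/mol and +0.6 kcal/mol; this step lies under the lower end of that span. Between M06-2X/def2-TZVP and ωB97M-V/def2-TZVP the class's median move is small, -0.4 kcal/mol: on a next step of this class computed alike it is the allowance that counts: 1.4 kcal/mol around the barrier at M06-2X/def2-TZVP with the median added, as in eight of ten or more of these steps. On this step itself 79.6 kcal/mol with the median added gives 79.2 kcal/mol, 1.5 kcal/mol from the 77.7 kcal/mol at ωB97M-V/def2-TZVP: outside that allowance; with nothing added the two barriers lie 1.9 kcal/mol apart; this step is one of the 95 steps counted.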